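`CC[C@@:8]1(c2cc(F)cc(F)c2)[CH2:6][C:7](=O)[O:2]1>>CC[C:8](c1cc(F)cc(F)c1)=[CH2:6].O=[C:7]=[O:2]`

`CC[C@@:8]1(c2ccco2)[CH2:6][C:7](=O)[O:2]1>>CC[C:8](c1ccco1)=[CH2:6].O=[C:7]=[O:2]`

The two reactions shown share their class: either one, taken from left to right as drawn, is a loss of carbon dioxide from a beta-lactone ([2+2] cycloreversion to an alkene).

Both reactions are built around the same four-membered ring, closed by C8, C6, C7 and O2, with a carbonyl oxygen on C7 and an ethyl group on C8. On the left-hand side of each stands that one molecule; on the right-hand side stand two, an alkene and carbon dioxide. The alkene holds C6 and C8, with C6 as its methylene end, and the carbon dioxide holds C7 and O2, along with the carbonyl oxygen. Two bonds of the ring are gone on the right-hand side: C6-C7 breaks and C8-O2 breaks. C6-C8 rises to a double bond, and O2-C7 rises to a double bond. The one group that is changed is the other substituent on C8: the 3,5-difluorophenyl member has a benzene ring there with a fluorine on both meta positions, and the 2-furyl member has a furan ring, joined through the carbon next to its oxygen. On the left-hand side this group sits directly on C8, a ring atom whose bond to O2 breaks. On the right-hand side it sits on the same atom, a carbon of the alkene double bond, and the carbon dioxide carries none of it. In the 3,5-difluorophenyl member the two fluorines lie further off, on the group's own ring.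

Right-hand side less left-hand side, taken between the separate, relaxed molecules of the two sides: that is either member's reaction energy; neither the level nor the medium changes: each number is a reaction energy at B3LYP-D3(BJ)/def2-SVP in the gas phase; structures are not part of the comparison: reactants and products are those of B3LYP-D3(BJ)/def2-SVP, and so are the harmonic frequencies; a difference of 1.0 kcal/mol or less is too close to call; above that, the lower reaction energy is the more negative or less positive one; the conditions behind a free energy are an ideal gas at 1 atm for each molecule, and 298.15 K; where one molecule becomes two, vibration is traded for the free motion of a further molecule, and the entropy so gained puts the reaction energy in free energy below the electronic one.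

The reaction energies in electronic energy are -7.7 kcal/mol (the 3,5-difluorophenyl member) and -11.1 kcal/mol (the 2-furyl member): the 2-furyl member is lower in reaction energy by 3.4 kcal/mol.

The 3,5-difluorophenyl member has a reaction energy of -21.0 kcal/mol in free energy, the 2-furyl member one of -24.0 kcal/mol; the two differ by 3.0 kcal/mol, with the 2-furyl member the lower.

Subtracting the 3,5-difluorophenyl member's reaction energy from the 2-furyl member's gives the energy of a formal exchange: the 2-furyl member's reaction forwards, the 3,5-difluorophenyl member's backwards.

On going from electronic energy to free energy the reaction energy of the 3,5-difluorophenyl member shifts by -13.3 kcal/mol, the one of the 2-furyl member by -12.9 kcal/mol; with its sign, the difference is -3.4 kcal/mol before and -3.0 kcal/mol after the change, 0.4 kcal/mol apart.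

Within the class (196 counted pairs from 106 reactions), this change of the kind of energy shifts a reaction energy by 13.7 kcal/mol and the difference within a pair by 0.4 kcal/mol, median sizes; in eight pairs out of ten the difference changes by at most 0.7 kcal/mol; ranking is possible in electronic energy for 140 pairs: in free energy the ranking comes out the same in 133, opposite in none, too close to call in 7; the pairs counted for the class include this pair.

On a further pair from this class, the difference in electronic energy serves as the estimate in free energy, to within 0.7 kcal/mol eight times out of ten; the ranking is kept in 133 of 140 ranked pairs; one reaction energy alone shifts by 13.7 kcal/mol in the median, at least double the 0.4 kcal/mol of a difference; agreement between the two settings is counted; the accuracy of the harmonic treatment is a separate matter.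

Carried over unchanged, this pair's difference would be off by 0.4 kcal/mol, within the 0.7 kcal/mol allowed; the 2-furyl member stays the lower member, in electronic energy and in free energy.

How often such an estimate holds was counted on some computed cases of the class; for further cases it may hold less often.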